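`COC(=O)[CH:8]=[N+:5]=[N-:2].FC(F)[C:7]#[CH:4]>>COC(=O)[C@@H:8]1[N:5]=[N:2][CH:4]=[C:7]1C(F)F`

`[CH2:8]=[N+:5]=[N-:2].FC(F)[C:7]#[CH:4]>>FC(F)[C:7]1=[CH:4][N:2]=[N:5][CH2:8]1`

Read from left to right, both reactions drawn here are of one class: each is a 1,3-dipolar cycloaddition of a diazo compound to an alkyne.

One change between the two drawings: C8 carries a methoxycarbonyl group in the methoxycarbonyl member and a hydrogen in the hydrogen member. The changed group sits directly on a reacting atom: C8 gains a bond. The diazo compound is methyl diazoacetate in the methoxycarbonyl member and diazomethane in the hydrogen member, each with the chain C8, N5, N2, a formal plus charge on N5 and a formal minus charge on N2. The alkyne partner is shared: a terminal alkyne with the triple bond C7-C4, a difluoromethyl group on C7 and a hydrogen on C4. In both members two bonds form, C8-C7 and N2-C4, and these close a five-membered ring of C8, N5, N2, C4 and C7. C8-N5 drops to a single bond, and C7-C4 drops to a double bond. Both products are neutral rings with double bonds between N5 and N2 and between C4 and C7, and the difluoromethyl group stays on C7, outside the ring. C8 is the saturated ring carbon: in the methoxycarbonyl member's product it holds the ester group and one hydrogen, as a drawn stereocentre, and in the hydrogen member's product it is a methylene.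

Every barrier below is an electronic energy at B3LYP-D3(BJ)/def2-SVP; two barriers that lie 1.0 kcal/mol or less apart count as too close to call; a barrier means, for both members, the height above the separated molecules; both media are asked on one set of geometries, optimised in the gas phase.

For the methoxycarbonyl member the barrier in the gas phase is 11.6 kcal/mol, for the hydrogen member it is 7.1 kcal/mol; between the two lies a gap of 4.5 kcal/mol, the hydrogen member being the lower.

The methoxycarbonyl member comes to a barrier of 12.8 kcal/mol in a conductor-like polarizable continuum model of toluene, the hydrogen member to one of 8.1 kcal/mol, a gap of 4.7 kcal/mol with the hydrogen member as the lower.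

Set against the gas phase, the conductor-like model of toluene moves the methoxycarbonyl member's barrier by +1.2 kcal/mol and the hydrogen member's by +1.0 kcal/mol; taken as the hydrogen member's barrier less the methoxycarbonyl member's, the gap is -4.5 kcal/mol in the gas phase and -4.7 kcal/mol in the conductor-like model of toluene, a move of 0.2 kcal/mol.

With 326 pairs of 312 reactions of this class counted, a gap moves by 0.3 kcal/mol in the median where a barrier moves by 0.9 kcal/mol (sizes alone), and by 0.7 kcal/mol or less in eight pairs of ten; of the 225 pairs whose gap is called in the gas phase, the order is kept in the conductor-like model of toluene by 211, turned round by none and too close to call for 14; this pair is among those counted.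

When a further pair of the class is taken up, the estimate of the gap in the conductor-like model of toluene is the gap in the gas phase, to within 0.7 kcal/mol in eight cases of ten; the barriers themselves move at least twice as far: 0.9 kcal/mol in the median against 0.3 kcal/mol; what is counted is how the change of medium carries through a pair, not the error of the continuum model.

For this pair the gap's move is 0.2 kcal/mol: within the 0.7 kcal/mol of eight in ten; the order of the two holds, with the hydrogen member the lower in the gas phase as in the conductor-like model of toluene.

How often such an estimate holds was counted on some computed cases of the class; for further cases it may hold less often.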